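`O=c1o[cH:7][cH:2][c:5](C(F)(F)F)[cH:8]1.FC(F)(F)[C:4]#[CH:6]>>O=C1O[C@H:7]2[CH:2]=[C:5](C(F)(F)F)[C@@H:8]1[C:4](C(F)(F)F)=[CH:6]2`

`O=c1o[cH:7][cH:2][c:5](C(F)(F)F)[cH:8]1.[CH:4]#[CH:6]>>O=C1O[C@@H:7]2[CH:2]=[C:5](C(F)(F)F)[C@H:8]1[CH:4]=[CH:6]2`

Each of the two reactions drawn here, read from left to right, is a Diels-Alder reaction of a 2-pyrone with an alkyne.

The single change between the two structures is the group on C4 of the alkyne: the trifluoromethyl member carries a trifluoromethyl group on that atom, the hydrogen member a hydrogen atom. C4 is itself a reacting atom, one that gains a bond. Everything else in the two starting pairs is common to both members. The alkyne's other carbon, C6, bears a hydrogen atom in each. The partner of the alkyne is the same pyrone in both, a six-membered ring holding one oxygen atom and a carbonyl group. Its four remaining ring carbons run C7, C2, C5, C8, with C7 attached to the ring oxygen and C8 to the carbonyl carbon; C5 bears a trifluoromethyl group, and C7, C2 and C8 each bear a hydrogen atom. Two bonds form, C8-C4 and C7-C6, and no bond breaks. In the same step C2-C7 and C8-C5 drop to single bonds, C5-C2 rises to a double bond, and C4-C6, the triple bond of the alkyne, becomes a double bond. Each product is a bridged bicyclic lactone: C7 and C8 are the bridgeheads, linked by the ester group, by the C5-C2 double bond and by the C4-C6 double bond. C4 keeps its group in each product.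

The zero of both barriers is the separated molecules; gaps of 1.0 kcal/mol or less are left uncalled; no structure is optimised anew in the solvent model: the geometries are the gas-phase ones; every barrier below is an electronic energy at B3LYP-D3(BJ)/def2-SVP.

In the gas phase the barrier is 15.2 kcal/mol for the trifluoromethyl member and 17.7 kcal/mol for the hydrogen member: the trifluoromethyl member has the lower one, by 2.5 kcal/mol.

In a conductor-like polarizable continuum model of toluene, the trifluoromethyl member has a barrier of 15.2 kcal/mol and the hydrogen member one of 18.0 kcal/mol; the trifluoromethyl member's is the lower by 2.8 kcal/mol.

The barriers move by 0.0 kcal/mol for the trifluoromethyl member and by +0.3 kcal/mol for the hydrogen member between the gas phase and the conductor-like model of toluene; with its sign, as the hydrogen member's barrier less the trifluoromethyl member's, the gap reads +2.5 kcal/mol and then +2.8 kcal/mol: a move of 0.3 kcal/mol.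

For the 533 pairs counted in this class, which 315 reactions make up, a gap moves by 0.2 kcal/mol in the median where a barrier moves by 0.7 kcal/mol (sizes alone), and by 0.5 kcal/mol or less in eight pairs of ten; among the 344 pairs with a called gap in the gas phase the order is the same in the conductor-like model of toluene for 320, the other way round for none and too close to call for 24; this pair is one of those counted.

Where a further pair of the class comes in, the gap in the gas phase stands for the gap in the conductor-like model of toluene, give or take 0.5 kcal/mol in eight cases of ten; the barriers themselves move at least twice as far: 0.7 kcal/mol in the median against 0.2 kcal/mol; none of these numbers says how accurate the continuum model is.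

Here the gap moves by 0.3 kcal/mol and so lies within the 0.5 kcal/mol that eight of ten keep; the pair's order holds: the trifluoromethyl member has the lower barrier in the gas phase and in the conductor-like model of toluene.

How often such an estimate holds was counted on some computed cases of the class; for further cases it may hold less often.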